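Two bonds have to break in `COC(=O)O[C@H]1C[C@H:5]2[N:1]=[N:7][C@@H:8]1[CH:4]=[N:2]2>>COC(=O)O[C@H]1C[CH:5]=[N:2][CH:4]=[CH:8]1.[N:7]#[N:1]`: C8-N7 and N1-C5. The drawing marks no bond as forming. N1 and N7 bridge C5 and C8, and I read this structure by asking what leaves and what stays. N7-N1 rises to a triple bond and leaves as dinitrogen, `N#N`. In the ring that stays, C8-C4 rises to a double bond, C5-N2 rises to a double bond, and N2-C4 drops to a single bond. What remains is `COC(=O)O[C@@H]1C=CN=CC1`, a six-membered ring that still carries the methyl carbonate group.

The step drawn here, read from left to right, is a retro-Diels-Alder loss of dinitrogen from the bridged adduct of an azine and an alkene or allene.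

Anyone planning around this compound wants one number for the barrier, yet the same saddle point can be quoted in several ways. How high is it? What becomes of the figure as the bare electronic energy gives way to the other kinds of energy? Which point does the count start from?

To keep the books straight, here the level is ωB97M-V/def2-TZVP//B3LYP-D3(BJ)/def2-SVP in the gas phase, energies are told in electronic energy and a barrier is measured from the reactant at its lowest located minimum, save where something else is named. On that footing the step costs a barrier of 10.2 kcal/mol at ωB97M-V/def2-TZVP//B3LYP-D3(BJ)/def2-SVP in the gas phase, in electronic energy, above the reactant at its lowest located minimum. Next in line is a barrier of 8.3 kcal/mol at ωB97M-V/def2-TZVP//B3LYP-D3(BJ)/def2-SVP in the gas phase, in electronic energy with zero-point energy, above the reactant at its lowest located minimum. Enthalpy comes in at a barrier of 8.5 kcal/mol at ωB97M-V/def2-TZVP//B3LYP-D3(BJ)/def2-SVP in the gas phase, in enthalpy, above the reactant at its lowest located minimum. Free energy is the quantity a chemist plans with, and here it stands at a barrier of 8.0 kcal/mol at ωB97M-V/def2-TZVP//B3LYP-D3(BJ)/def2-SVP in the gas phase, in free energy (harmonic, 1 atm), above the reactant at its lowest located minimum. A different handling of the soft vibrations brings a barrier of 8.0 kcal/mol at ωB97M-V/def2-TZVP//B3LYP-D3(BJ)/def2-SVP in the gas phase, in free energy (low modes after Grimme, 1 atm), above the reactant at its lowest located minimum.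

For dissolved species, the standard state is the fixed concentration at which each species is counted in its free energy. Changing the reference from pressure to concentration gives a barrier of 8.0 kcal/mol at ωB97M-V/def2-TZVP//B3LYP-D3(BJ)/def2-SVP in the gas phase, in free energy (harmonic, 1 M), above the reactant at its lowest located minimum for the harmonic treatment. The same change gives a barrier of 8.0 kcal/mol at ωB97M-V/def2-TZVP//B3LYP-D3(BJ)/def2-SVP in the gas phase, in free energy (low modes after Grimme, 1 M), above the reactant at its lowest located minimum for the treatment of low modes.

That leaves the starting point. The reactant is a single molecule, so no pair of partners enters the count. Where does the path itself begin? Its own end point serves as a zero too, and from there the step shows a barrier of 10.2 kcal/mol at ωB97M-V/def2-TZVP//B3LYP-D3(BJ)/def2-SVP in the gas phase, in electronic energy, above the minimum at the reactant end of the path.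

Now to where the step leads. The step ends on a reaction energy of -37.3 kcal/mol at ωB97M-V/def2-TZVP//B3LYP-D3(BJ)/def2-SVP in the gas phase, in electronic energy, between the minima at the two ends of the path. The step also carries a reaction energy of -35.5 kcal/mol at B3LYP-D3(BJ)/def2-SVP in the gas phase, in electronic energy, between the minima at the two ends of the path.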